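`[H]/[N:7]=[C:5](\C)[CH:11]1O[C:3]1(C)C.[H][H]>>C/[C:5]([NH2:7])=[CH:11]\O[CH:3](C)C` is the first reaction, and `C[C:6](O)=[O:9].C[CH:1](C)[OH:10]>>C[C:6](O)([O:9][CH:1](C)C)[OH:10]` is the second reaction. When an imine that carries an epoxide ring takes up a hydrogen molecule, and when acetic acid takes up isopropanol, which of the two has the higher barrier in electronic energy, which in free energy, and how does the gap between them move from the one to the other?

I take the first reaction now and read it atom by atom. The organic molecule is `[H]/[N:7]=[C:5](\C)[CH:11]1O[C:3]1(C)C`. I find a ring of three atoms in it: C3, C11 and an oxygen. That is an epoxide. C3 carries two methyl groups. C11 carries one hydrogen and the side chain. The side chain starts at C5. C5 carries a methyl group and a double bond to N7. N7 carries one hydrogen. So this is an imine on an epoxide, and the two groups meet at the single bond C5-C11. Its partner is `[H][H]`, a bare hydrogen molecule made of Ha and Hb.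

Now the right side, `C/[C:5]([NH2:7])=[CH:11]\O[CH:3](C)C`. The ring is gone. The oxygen is still there, bonded to C3 and to C11. C3 now holds Ha in place of C11. With its two methyl groups, C3 has become the centre of an isopropyl group on that oxygen. N7 holds Hb beside its old hydrogen, and that makes an amino group. C5 and C11 are joined by a double bond. C11 keeps its hydrogen. I check the atoms: everything on the left appears on the right, and the three methyl groups stay on their carbons.

Now the bookkeeping. Two bonds form: C3-Ha and N7-Hb. Two bonds break: Ha-Hb and C3-C11. C5-N7 drops to a single bond. C5-C11 rises to a double bond. I walk round the reacting atoms: Ha, Hb, N7, C5, C11, C3, and back to Ha. At the transition state they form a ring of six atoms. What is new at the end is a carbon-carbon double bond with an amino group on one end and an isopropyl ether oxygen on the other.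

On to the second reaction. The acid is `C[C:6](O)=[O:9]`. C6 carries a methyl group, a hydroxyl group and a double bond to O9. The alcohol is `C[CH:1](C)[OH:10]`. C1 carries two methyl groups, one hydrogen and O10, and O10 carries the hydroxyl hydrogen.

The right side is `C[C:6](O)([O:9][CH:1](C)C)[OH:10]`. C6 now has four single bonds: to its methyl group, to its old hydroxyl group, to O9 and to O10. C1 is now bonded to O9. O10 has left C1 and keeps its hydrogen. So the isopropyl group has changed oxygen, and the oxygen it left has gone to C6.

The bookkeeping again. Two bonds form: O10-C6 and C1-O9. One bond breaks: C1-O10. C6-O9 drops to a single bond. I walk round: O10, C6, O9, C1, and back to O10. At the transition state these reacting atoms form a ring of four atoms. What is new at the end is a carbon bearing three oxygens, with the carbonyl group gone.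

Now both drawings at once. In each, a double bond from carbon to another element becomes a single bond: to nitrogen in the first reaction, to oxygen in the second reaction. The first reaction opens a ring of its starting molecule, and the second reaction starts from open chains. The first reaction ends with a new carbon-carbon double bond. Bonds to hydrogen are made and broken in the first drawing, and the second drawing keeps every hydrogen on its atom.

Side by side, I note that in the first reaction a hydrogen is among the atoms whose bonds form or break, in the second reaction none is; both start from two molecules and end as one; the two are paired because their electronic barriers lie within 5.0 kcal/mol, their heavy atoms within three, they share no molecule and are not of one class.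

The level is ωB97M-V/def2-TZVP on geometries from B3LYP-D3(BJ)/def2-SVP in the gas phase throughout; each barrier is counted from the separated molecules. Zero-point and thermal terms come from a frequency calculation at B3LYP-D3(BJ)/def2-SVP, at 298.15 K.

The barrier of the first reaction, kind by kind, in kcal/mol: 65.2 (electronic energy), 67.5 (with zero-point energy), 65.3 (enthalpy), 75.4 (free energy, harmonic, 1 atm), 73.2 (free energy, low modes after Grimme, 1 M).

From electronic energy to free energy, the second reaction's barrier in kcal/mol reads 69.5 (electronic energy), 69.2 (zero-point energy added), 68.6 (enthalpy), 82.0 (free energy, harmonic, 1 atm), 80.3 (free energy, low modes after Grimme, 1 M).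

At 298.15 K a move of the standard state from 1 atm to 1 M takes 1.9 kcal/mol (RT ln 24.46) off both free-energy barriers: two molecules become one saddle point in each reaction. What is left of the last step once the standard state is set aside, -0.3 in the first reaction and +0.2 kcal/mol in the second, is the low modes' treatment after Grimme.

In electronic energy the second reaction's barrier is the higher by 4.3 kcal/mol, in free energy (low modes after Grimme, 1 M) by 7.1 kcal/mol: the gap has grown by 2.8 kcal/mol. Step by step, the first reaction's barrier less the second's changes by +2.6 with zero-point energy, by -1.6 on the way to enthalpy, by -3.3 on the way to free energy and by -0.5 kcal/mol in the last step; a plus raises the first reaction's barrier against the second's. The largest of the four parts is that of the step to free energy; in 42 of every 100 pairs of this kind (a hydrogen at the changing bonds in one reaction alone; both from two molecules to one) chosen as this one is, computed alike, in which one step leads at all, the same step leads; the step to free energy and zero-point energy pull against each other. Going from enthalpy to free energy (harmonic, 1 atm) moves the second reaction's barrier by +13.4 and the first reaction's by +10.1 kcal/mol: the second reaction's step is the higher by 3.3 kcal/mol. The first reaction's step from enthalpy to free energy (harmonic, 1 atm), +10.1 kcal/mol, by its parts: +8.4 from translation, +0.9 from rotation, +0.8 kcal/mol from vibrations. The second reaction: translation +10.8, rotation +5.9, vibrations -3.3 kcal/mol: together the step of +13.4 kcal/mol from enthalpy to free energy (harmonic, 1 atm). From the motion of whole molecules (translation and rotation) come 7.4 kcal/mol between the two steps, and 4.1 kcal/mol of that is taken back by the vibrations; the larger of the two differences comes from the motion of whole molecules in 82 of 100 pairs of this kind in which this step leads. In 67 of 100 pairs of this kind the zero-point step is the lower where a hydrogen is among the atoms whose bonds form or break; in this pair it is the other way round; here every pair of the kind is counted, whichever step leads, and only the two zero-point steps are compared.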